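`C=CC[N+:7](=[CH2:2])[O-:8].O=C(C(F)(F)F)[CH:9]=[CH2:3]>>C=CC[N:7]1[CH2:2][C@@H:9](C(=O)C(F)(F)F)[CH2:3][O:8]1`

`C1CC1[N+:7](=[CH2:2])[O-:8].O=C(C(F)(F)F)[CH:9]=[CH2:3]>>O=C(C(F)(F)F)[C@H:9]1[CH2:2][N:7](C2CC2)[O:8][CH2:3]1`

The two reactions shown share their class: either one, taken from left to right as drawn, is a 1,3-dipolar cycloaddition of a nitrone to an alkene.

In both the allyl member and the cyclopropyl member the alkene is the same molecule, with a trifluoroacetyl group on C9 of its C9-C3 double bond, and the nitrone reacts through the same labelled atoms: C2, N7 and O8. On the left-hand side of each reaction stand two separate molecules: the nitrone, with a positive formal charge on N7 and a negative one on O8, and the alkene. On the right-hand side of each stands one neutral molecule, with a ring of five atoms running from N7 through C2, C9, C3 and O8 back to N7. The right-hand side has two bonds that the left-hand side lacks: C2-C9 and O8-C3 form. As drawn, no bond is lost outright: C2-N7 drops to a single bond, C9-C3 drops to a single bond, and both formal charges are gone. The one changed group is the substituent on N7: allyl in the allyl member, cyclopropyl in the cyclopropyl member. On the left-hand side it sits on N7, an atom whose bonds change. On the right-hand side it sits on that same atom, now a ring nitrogen.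

Reaction energies are ranked with their signs, the more negative being the lower, and not ranked at 1.0 kcal/mol or less apart; the level B3LYP-D3(BJ)/def2-SVP and the gas phase are common to the four reaction energies; right-hand side less left-hand side, taken between the separate, relaxed molecules of the two sides: that is either member's reaction energy; neither kind of energy has structures of its own: structures and harmonic frequencies are those of B3LYP-D3(BJ)/def2-SVP; the conditions behind a free energy are an ideal gas at 1 atm for each molecule, and 298.15 K; a product that is one molecule has less free motion than the two reactants had, and only the free energy counts that loss of entropy.

Taken in electronic energy, the reaction energy is -30.3 kcal/mol in the allyl member's case and -27.9 kcal/mol in the cyclopropyl member's; the two differ by 2.4 kcal/mol, with the allyl member the lower.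

In free energy the allyl member shows a reaction energy of -12.7 kcal/mol, the cyclopropyl member one of -10.7 kcal/mol: the allyl member is lower in reaction energy by 2.0 kcal/mol.

On paper, the cyclopropyl member's reaction forwards and the allyl member's backwards add up to an exchange, whose energy is the cyclopropyl member's reaction energy less the allyl member's.

From electronic energy to free energy, +17.6 kcal/mol is the shift of the allyl member's reaction energy and +17.2 kcal/mol that of the cyclopropyl member's; the difference was +2.4 kcal/mol and becomes +2.0 kcal/mol: a change of 0.4 kcal/mol.

The count for this class covers 542 pairs built from 654 reactions: 0.5 kcal/mol is the median size of a difference's change, 17.4 kcal/mol that of a reaction energy's shift; in eight pairs out of ten the change is 1.0 kcal/mol or less; 389 pairs can be ranked in electronic energy, and in free energy the ranking is unchanged in 361, reversed in none and lost, as too close, in 28; this pair is one of the pairs counted for the class.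

Given a further pair from this class, the difference in electronic energy serves as the estimate in free energy, to within 1.0 kcal/mol eight times out of ten; in 361 of the 389 ranked pairs the lower member stays the same; one reaction energy alone shifts by 17.4 kcal/mol in the median, at least double the 0.5 kcal/mol of a difference; the 1.0 kcal/mol reflects how the differences scatter, not how accurate the harmonic treatment is.

In this pair the difference changes by 0.4 kcal/mol, within the rule's 1.0 kcal/mol; and the allyl member keeps the lower reaction energy from electronic energy to free energy.

How often such an estimate holds was counted on some computed cases of the class; for further cases it may hold less often.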